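The propyl member: `CCC[N+:5](=[CH2:7])[B-:1](F)(F)[CH2:6]/[CH:4]=[CH:2]/C>>CCC[N:5]([CH2:7][C@@H:2](C)[CH:4]=[CH2:6])[B:1](F)F`. The isopropyl member: `CC(C)[N+:5](=[CH2:7])[B-:1](F)(F)[CH2:6]/[CH:4]=[CH:2]/C>>CC(C)[N:5]([CH2:7][C@H:2](C)[CH:4]=[CH2:6])[B:1](F)F`. The two reactions drawn here belong to one class: read from left to right, each is a transfer of the allyl group from boron to the imine carbon within the adduct of an allylborane with an imine, over a ring of six, giving an aminoborane.

The propyl member and the isopropyl member share the same reacting core. Boron B1 carries two fluorines and is bonded to N5, and N5 holds a double bond to the methylene carbon C7, with a formal positive charge on N5 and a formal negative charge on B1. B1 also bears a four-carbon chain: the methylene carbon C6, then C4, double-bonded to C2, and a methyl group on C2. The same bonds change in both reactions. C2-C7 forms and C6-B1 breaks. C4-C6 rises to a double bond, C2-C4 drops to a single bond, and N5-C7 drops to a single bond. The one group that differs stands on N5: a propyl group, joined through its end carbon, in the propyl member, and an isopropyl group, joined through its central carbon, in the isopropyl member. N5 is an atom of the reacting ring, and it is the direct neighbour of C7, which gains the new bond, and of B1, which loses one. Each product is a neutral aminoborane: N5 carries its group, the difluoroboron unit and C7, and C7 is joined to C2, which bears the methyl group and the new end alkene of C4 and C6.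

A gap is called only where it is larger than 1.0 kcal/mol; for either member a barrier is the height above the reactant at its lowest located minimum; the barriers are given at B3LYP-D3(BJ)/def2-SVP, in the gas phase, all of them; each structure is optimised at B3LYP-D3(BJ)/def2-SVP, and the harmonic frequencies are computed on it at the same level; 298.15 K and 1 atm, ideal gas, are the conditions of the free energies. Each member's transition state is a boat; the chair paths are not compared here. For the propyl member the barrier in electronic energy is 11.6 kcal/mol, for the isopropyl member it is 14.1 kcal/mol; the propyl member's is the lower by 2.5 kcal/mol. The propyl member's barrier stands at 13.3 kcal/mol and the isopropyl member's at 15.9 kcal/mol in free energy: the two lie 2.6 kcal/mol apart, and the propyl member has the lower barrier. The barriers move by +1.7 kcal/mol for the propyl member and by +1.8 kcal/mol for the isopropyl member between electronic energy and free energy; the isopropyl member's barrier less the propyl member's makes a gap of +2.5 kcal/mol before the change and of +2.6 kcal/mol after, a move of 0.1 kcal/mol. Among 182 counted pairs that 134 reactions of the class form, the median size of a barrier's move is 1.6 kcal/mol, that of a gap's move 0.3 kcal/mol; 0.6 kcal/mol or less is the move of eight gaps in ten; where the gap is called in electronic energy, in 117 pairs, the order holds in free energy in 106, turns in none and is too close to call in 11; this pair is one of those counted. With a further pair of the class in view, the gap in free energy is estimated as the gap in electronic energy, plus or minus 0.6 kcal/mol in eight cases of ten; against a gap's 0.3 kcal/mol, a barrier's own median move is 1.6 kcal/mol: twice as much or more; these numbers leave aside how near the harmonic treatment comes to the truth. This pair's own move of the gap, 0.1 kcal/mol, lies within the 0.6 kcal/mol that covers eight cases of ten; the order of the two holds, with the propyl member the lower in electronic energy as in free energy.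

How often such an estimate holds was counted on some computed cases of the class; for further cases it may hold less often.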